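Start with the groups around the reacting atoms, here in the step as drawn: `N#C[C@@H:8]1[C:1](=O)[CH:7]=[C:4]1c1ccccc1>>N#C/[CH:8]=[C:4](\c1ccccc1)[CH:7]=[C:1]=O`. As drawn, from left to right, this step is an electrocyclic ring opening of a cyclobutenone to a vinylketene.

What do you see on the left? A ring of four carbon atoms. C1 carries the carbonyl oxygen, C4 carries the phenyl group, and C8 carries the cyano group and one hydrogen. C7 carries one hydrogen. C8 is a stereocentre as drawn, and it is joined directly to the carbonyl carbon C1.

And on the right? The four-membered ring is gone, and the same four carbons form an open chain, running C8, C4, C7, C1, with the oxygen at the C1 end.

Which bond is lost? C1-C8 breaks, and that is the one bond the drawing removes. Which bonds are new? The drawing joins no two atoms that were apart on the left; what it changes is where the double bonds stand. C1-C7 rises to a double bond, and C1 now has two double bonds, one to C7 and one to oxygen: that is the ketene end of the product. C7-C4 drops to a single bond. C4-C8 rises to a double bond, and C8 is a stereocentre no longer. Across C4-C8, the drawing places the cyano group on the same side as the phenyl group.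

Throughout this class one molecule becomes another; the level is B3LYP-D3(BJ)/def2-SVP in the gas phase, for geometries and harmonic frequencies too; each reaction energy is the difference between the minima at the two ends of the path: what the product side has, less what the reactant side has; each species counts as an ideal gas at 1 atm, 298.15 K. For this step the calculation gives a reaction energy of -3.4 kcal/mol in electronic energy and of -5.0 kcal/mol in free energy: its correction is -1.6 kcal/mol. By itself the entropy term is -1.1 kcal/mol: no molecule is gained or lost, so little free motion is traded for vibration or back; zero-point energy and thermal enthalpy make up the other -0.5 kcal/mol of the correction. Whatever the class, over 550 computed steps in which one molecule becomes another, the largest with 23 non-hydrogen atoms, the median correction is +0.7 kcal/mol, four in five from -1.8 kcal/mol to +3.6 kcal/mol; for a step whose class is not counted, that gives: electronic reaction energy plus 0.7 kcal/mol, margin 2.9 kcal/mol. In this one class 127 steps are counted: median correction -1.6 kcal/mol, four fifths of them between -2.4 kcal/mol and -0.8 kcal/mol; the step told here stands inside that range. The reaction energy in free energy of a further step of this class is estimated by its electronic reaction energy less 1.6 kcal/mol, the margin being 0.8 kcal/mol, that range's farthest reach from its median; the two margins come from how far the corrections scatter; the error of the level itself is in neither. On this step the coarser rule gives -2.7 kcal/mol against -5.0 kcal/mol computed: 2.3 kcal/mol apart, inside the coarser rule's margin of 2.9 kcal/mol. With the class's median, -3.4 kcal/mol less 1.6 kcal/mol, the estimate for this step, -5.0 kcal/mol, meets the computed value to the tenth; here the class's rule comes nearer.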